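On seeing `C[S@+:9]([CH2-:6])[CH2:4][CH2:5]c1ccccn1>>C[S:9][CH3:6].c1ccc([CH:5]=[CH2:4])nc1`, the forecaster thought of C6 as a strong internal base. As drawn, from left to right, this step is an alpha',beta elimination of a free sulfonium ylide over five centres, the ylide carbon taking the beta hydrogen, giving an alkene and a sulfide. As drawn, S9 carries a positive charge and C6 a negative one. S9 also holds a methyl group and the chain of C4 and C5, and C5 bears the pyridine ring as well as H5. In the drawing, H5-C6 forms, H5-C5 and C4-S9 break, and C5-C4 rises to a double bond.

The forecaster reasoned that C6 would take H5 from C5 in one concerted motion with the loss of sulfur from C4. The pyridine ring on C5 should make H5 more acidic, because negative charge building at C5 would spread into the ring and its nitrogen. The ring should also help the new double bond by conjugation. The forecaster judged the sulfonium centre on C4 to be a good leaving group. It expected two neutral molecules to come from a charge-separated species, which should make the step strongly downhill. A strong base and a large driving force should both help the barrier. The forecaster argued that the cyclic geometry should still cost something, since H5-C5 would have to bend toward C6. The forecaster concluded that a step so downhill, with so strong a base, should reach its transition state with H5 only partly moved. It expected H5-C5 to be stretched and H5-C6 to be longer still at that point, and it concluded that the transition state would be early.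

How high is the climb? Unless something else is named, an energy here is an electronic energy at ωB97M-V/def2-TZVP on geometries from B3LYP-D3(BJ)/def2-SVP in the gas phase, and a barrier is counted from the minimum at the reactant end of the path. For this step the calculation arrives at a barrier in electronic energy above the minimum at the reactant end of the path at ωB97M-V/def2-TZVP//B3LYP-D3(BJ)/def2-SVP in the gas phase that comes to 10.3 kcal/mol. The blind forecast of 16.0 kcal/mol for the barrier in electronic energy above the minimum at the reactant end of the path at ωB97M-V/def2-TZVP//B3LYP-D3(BJ)/def2-SVP in the gas phase came out 5.7 kcal/mol too high. The step as a whole comes to a reaction energy in electronic energy between the minima at the two ends of the path at ωB97M-V/def2-TZVP//B3LYP-D3(BJ)/def2-SVP in the gas phase that comes to -34.2 kcal/mol.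

Now for the hydrogen on its way across, starting with the bond it leaves. The path opens with H5-C5 measuring 1.12 Å at the reactant end of the path, and the saddle point has H5-C5 measuring 1.26 Å at the transition state. The forecast of 1.32 Å for H5-C5 came out 0.06 Å too long, which counts as a hit. The new partner of the hydrogen comes next. The path closes with H5-C6 measuring 1.10 Å at the product end of the path, and the saddle point has H5-C6 measuring 1.64 Å at the transition state. The forecast of 1.45 Å for H5-C6 came out 0.19 Å too short. Setting the two side by side at the saddle point, H5-C5 at the transition state, 1.26 Å, is shorter than H5-C6, 1.64 Å. The leaving sulfur is the third thing a chemist would want to look at. Here the path opens with C4-S9 measuring 1.96 Å at the reactant end of the path, and the saddle point has C4-S9 measuring 2.16 Å at the transition state.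

Distances alone give only part of the story, so the next questions are where the charge sits and how far each bond has come. Charges are IAO charges and bond orders are Wiberg bond orders in the IAO basis, at B3LYP-D3(BJ)/def2-SVP. At the carbon that takes the hydrogen, the path opens with -0.79 e on C6 at the reactant end of the path and the saddle point has -0.66 e on C6 at the transition state. At the sulfur, the same two points give 0.70 e on S9 at the reactant end of the path and 0.54 e on S9 at the transition state. The hydrogen itself carries 0.15 e on H5 at the reactant end of the path and 0.15 e on H5 at the transition state.

Turning to the bonds, the saddle point has a bond order of 0.31 for H5-C6, a bond order of 0.61 for H5-C5 and a bond order of 0.56 for C4-S9. Between the two chain carbons it has a bond order of 1.18 for C5-C4. Along the path the bonds change in one stage, and along the path H5-C5 and H5-C6 change together. At the transition state, H5-C5 and H5-C6 are about equally far along: H5-C6 stands at 30% of its change in bond order at the transition state, and H5-C5 stands at 31% of its change in bond order. For the bond to sulfur, C4-S9 stands at 21% of its change in bond order. Over the whole set, the three forming and breaking bonds have made 27% of their change in bond order on average. The blind forecast that the transition state would be early holds: the saddle point is early.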